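The question is what the barrier of the step `C[N+:2](C)([O-:7])[CH2:8][CH2:3]C1CCC1>>C[N:2](C)[OH:7].C1CC([CH:3]=[CH2:8])C1` is, where it lies among steps of its class, and what to allow for on a next step of that class. In the amine oxide `C[N+:2](C)([O-:7])[CH2:8][CH2:3]C1CCC1`, N2 bears a positive formal charge and carries two methyl groups, the negatively charged oxygen O7 and the methylene carbon C8. C8 is bonded to C3, and C3 carries a cyclobutyl ring, the hydrogen H3 and one further hydrogen. The step drawn here, read from left to right, is a Cope elimination. The H3-C3 bond breaks and the H3-O7 bond forms, which carries H3 from carbon to oxygen. The C8-N2 bond breaks in the same step, and the products bear no formal charges. The C3-C8 bond rises to a double bond. One molecule gives two: the hydroxylamine `C[N:2](C)[OH:7]`, whose O7 now bears the former H3, and the alkene `[CH2:8]=[CH:3]C1CCC1`, whose new double bond joins C3 and C8. Geometries from B3LYP-D3(BJ)/def2-SVP; on them electronic energies in the gas phase, barriers from the reactant at its lowest located minimum. This step's barrier reads 18.1 kcal/mol at B3LYP/def2-SVP and 19.4 kcal/mol at B3LYP-D3(BJ)/def2-SVP, a move by +1.3 kcal/mol. Over 58 steps of the class, computed alike, that change has a median of +0.6 kcal/mol; its middle eight tenths run from -0.2 kcal/mol to +1.3 kcal/mol: this step lies at the upper edge of that span. A median move of +0.6 kcal/mol is less than the scatter around it: the allowance counts for more than the median; the barrier at B3LYP-D3(BJ)/def2-SVP of a next step computed alike is estimated by its barrier at B3LYP/def2-SVP with the class's median added, give or take 0.8 kcal/mol: in the class itself that held for eight of ten or more of the steps. This step's own barriers, 18.1 kcal/mol at B3LYP/def2-SVP and 19.4 kcal/mol at B3LYP-D3(BJ)/def2-SVP, differ by 1.3 kcal/mol; once the median is added the distance is 0.7 kcal/mol (the sum: 18.7 kcal/mol): within the allowance. This step is itself among the 58 steps counted. With the geometries unchanged, a better level, ωB97M-V/def2-TZVP, gives this step a barrier of 27.5 kcal/mol.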